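Question: in `C/[N+:6]([CH2-:7])=[CH:4]\[C:3](C)=O.[CH:8]#[CH:9]>>C[N:6]1[CH2:7][CH:9]=[CH:8][C@H:4]1[C:3](C)=O`, what does a phenyl group in place of the acetyl group on C4 do to the barrier and to the transition state?

Answer: the acetyl member starts from `[CH2-:7]/[N+:6](C)=[CH:4]/[C:3](C)=O` and the phenyl member from `[CH2-:7]/[N+:6](C)=[CH:4]/c1ccccc1`, and each meets `[CH:8]#[CH:9]`. N6 carries the formal positive charge and C7 the formal negative charge in both. In both reactions C4-C8 and C7-C9 form, and a ring of five atoms closes through N6. C8-C9 is drawn triple on one side of the arrow and double on the other, and C4-N6 goes from double to single. The group that varies sits directly on C4, an atom that gains a bond. C7, which also gains a bond, lies two bonds from C4 across N6.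

Two things are open. How far does the barrier shift between the members? And which new bond responds: C4-C8, at the atom bearing the group, or C7-C9, at the other end?

The energies come first. Unless the sentence names something else, read every energy as electronic energy at ωB97M-V/def2-TZVP on geometries from B3LYP-D3(BJ)/def2-SVP in the gas phase and every barrier as measured from the separated molecules. On the barrier, from the acetyl member to the phenyl member the barrier in electronic energy above the separated molecules at ωB97M-V/def2-TZVP//B3LYP-D3(BJ)/def2-SVP in the gas phase goes down by 5.7 kcal/mol, from 4.4 kcal/mol to -1.3 kcal/mol.

Next, the two transition states, one bond at a time. By bond order is meant the Wiberg bond order in the IAO basis, at B3LYP-D3(BJ)/def2-SVP. The group stands on C4. The bond to ask about next is C4-C8. What does it look like in the two members? The two members are about the same in the C4-C8 distance and the share of its change in bond order that C4-C8 has made, all at the transition state.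

That leaves C7-C9, the bond at the other end. How long is it at each saddle point? C7-C9 at the transition state of the acetyl member, 2.31 Å, is shorter than that bond at the transition state of the phenyl member, 2.47 Å. And what share of its change in bond order has it made? The share of its change in bond order that C7-C9 has made at the transition state of the acetyl member, 28%, is larger than that at the transition state of the phenyl member, 19%.

Now the two new bonds of each member, set against one another. C4-C8 at the transition state of the acetyl member, 2.49 Å, is longer than C7-C9, 2.31 Å. C4-C8 at the transition state of the phenyl member, 2.48 Å, and C7-C9, 2.47 Å, are about the same. There, at the transition state of the phenyl member, C7-C9 and C4-C8 are about equally far along. For the path as a whole, the transition state is early in both members.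

The step ends at `CC(=O)[C@@H]1C=CCN1C` for the acetyl member and at `CN1CC=C[C@@H]1c1ccccc1` for the phenyl member. Comparing these two ends, the reaction energy in electronic energy between the separate, relaxed molecules of the two sides at ωB97M-V/def2-TZVP//B3LYP-D3(BJ)/def2-SVP in the gas phase for the acetyl member, -75.9 kcal/mol, is higher than that for the phenyl member, -89.6 kcal/mol.

And the C7-C9 distance at the transition state: how does it stand beside the barrier?

In this pair the lower barrier in electronic energy above the separated molecules at ωB97M-V/def2-TZVP//B3LYP-D3(BJ)/def2-SVP in the gas phase goes with the longer C7-C9 distance at the transition state.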